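Exam question: follow the reaction `c1ccc([N+:2](=[CH2:1])[O-:8])cc1.C[C:7]#[C:6]c1ccco1>>C[C:7]1=[C:6](c2ccco2)[O:8][N:2](c2ccccc2)[CH2:1]1` along its path, from the reactant end to the product end, and state where its transition state lies and how its new bonds appear.

At the reactant end stand two separate molecules. One is `c1ccc([N+:2](=[CH2:1])[O-:8])cc1`. Its methylene carbon C1 is double-bonded to N2, N2 also carries a phenyl ring and a single bond to O8, and the formal charges are plus on N2 and minus on O8. The other molecule is `C[C:7]#[C:6]c1ccco1`. Its C7-C6 triple bond joins a methyl-bearing carbon, C7, to C6, which carries a furan ring.

As drawn, from left to right, this step is a 1,3-dipolar cycloaddition of a nitrone to an alkyne.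

The product `C[C:7]1=[C:6](c2ccco2)[O:8][N:2](c2ccccc2)[CH2:1]1` shows what must change. C1 is bonded to C7 there, and O8 is bonded to C6, so two bonds form, C1-C7 and O8-C6. The atoms C1, N2, O8, C6 and C7 make up a five-membered ring in that structure. C1-N2 drops to a single bond. C7-C6 is drawn double there, with the methyl group still on C7 and the furan ring still on C6, while the phenyl ring stays on N2. C1 carries two hydrogens on both sides of the arrow, and neither C7 nor C6 carries any.

The structures leave the path itself open. The setting, unless another is named: electronic energy, B3LYP-D3(BJ)/def2-SVP, the gas phase, with a barrier measured from the complex of the two partners. The charges are IAO charges and the bond orders are of Wiberg's kind, in the IAO basis.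

Look at the pair C1 and C7 and the pair O8 and C6. 2% of the way along the stretch of the path in which the bonds change, the electronic energy at B3LYP-D3(BJ)/def2-SVP in the gas phase lies 7.4 kcal/mol above the complex of the two partners; C1-C7 measures 2.66 Å (bond order 0.06), O8-C6 measures 2.61 Å (0.05).

Where does the transition state lie? The transition state comes at 34% of the stretch of the path in which the bonds change. How high does it stand? The climb comes out as a barrier of 13.4 kcal/mol at B3LYP-D3(BJ)/def2-SVP in the gas phase, in electronic energy, above the complex of the two partners. Beside it stands a barrier of 17.4 kcal/mol at ωB97M-V/def2-TZVP//B3LYP-D3(BJ)/def2-SVP in the gas phase, in electronic energy, above the complex of the two partners. How far have the two forming bonds come at that point? Early or late is judged here by the bond orders: on average the two forming bonds have come 28% of their way at the transition state (early under 40%, late over 60%), which makes it early; the place on the way, in per cent of the stretch, is a second measure.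

Do C1-C7 and O8-C6 change together or one after the other? Along the path C1-C7 changes before O8-C6. In figures, C1-C7 reaches half of its change at 42% of the stretch of the path in which the bonds change, and O8-C6 reaches half of its change at 65% of that stretch. The path has a single stage.

Now take C1-C7 and O8-C6 once more. 76% of the way along the stretch of the path in which the bonds change, the electronic energy at B3LYP-D3(BJ)/def2-SVP in the gas phase lies 9.7 kcal/mol below the complex of the two partners; C1-C7 measures 1.58 Å (bond order 0.91), O8-C6 measures 1.86 Å (0.64). The point at 76% of that stretch is not the path's end: its energy stands 33.7 kcal/mol above the minimum at the product end of the path. The calculation gives a -43.4 kcal/mol reaction energy at B3LYP-D3(BJ)/def2-SVP in the gas phase, in electronic energy, between the minima at the two ends of the path.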